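`C/[N+:9]([CH2-:5])=[CH:4]\C#N.C[Se][CH:3]=[CH2:7]>>C[Se][C@@H:3]1[C@@H:4](C#N)[N:9](C)[CH2:5][CH2:7]1`

`C/[N+:9]([CH2-:5])=[CH:4]\C#N.C[CH:3]=[CH2:7]>>C[N:9]1[CH2:5][CH2:7][C@H:3](C)[C@H:4]1C#N`

The two reactions shown share their class: either one, taken from left to right as drawn, is a 1,3-dipolar cycloaddition of an azomethine ylide to an alkene.

A single group is exchanged between the two structures: the methylseleno member carries a methylseleno group on C3, and the methyl member carries a methyl group on that same atom. On the left-hand side of each member stand two molecules. One is the same azomethine ylide in both: N9 bears a methyl group, a single bond to the methylene end C5, and a double bond to C4, which holds the cyano group; N9 has a formal positive charge and C5 a formal negative charge. The other is an alkene with the double bond C3-C7, whose C7 end is a methylene group. On the right-hand side of each member stands one molecule, a neutral five-membered ring made of N9, C4, C3, C7 and C5. The right-hand side has two bonds that the left-hand side lacks: C4-C3 and C5-C7 form. C3-C7 drops to a single bond, and the double bond at N9 is a single bond on the right-hand side, where the formal charges are gone. The changed group sits directly on C3, an atom whose bonds change, on both sides: on the alkene carbon at the left, and on the ring carbon bonded to C4 and C7 at the right.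

Gas phase and electronic energy are common to the four reaction energies; the structures of reactants and products were optimised once, at B3LYP-D3(BJ)/def2-SVP, and both levels use them; one definition serves both members: right-hand side less left-hand side, taken between the separate, relaxed molecules of the two sides; lower means more negative or less positive, and a lower member is named only where the two differ by more than 1.0 kcal/mol.

The reaction energies at B3LYP/def2-SVP are -48.5 kcal/mol (the methylseleno member) and -50.7 kcal/mol (the methyl member); the methyl member's reaction energy is the lower of the two, by 2.2 kcal/mol.

Taken at B3LYP-D3(BJ)/def2-SVP, the reaction energy is -56.1 kcal/mol in the methylseleno member's case and -57.7 kcal/mol in the methyl member's: the methyl member is lower in reaction energy by 1.6 kcal/mol.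

Subtracting the methylseleno member's reaction energy from the methyl member's gives the energy of a formal exchange: the methyl member's reaction forwards, the methylseleno member's backwards.

The methylseleno member's reaction energy shifts by -7.6 kcal/mol between B3LYP/def2-SVP and B3LYP-D3(BJ)/def2-SVP; the methyl member's shifts by -7.0 kcal/mol; with its sign, the difference is -2.2 kcal/mol before and -1.6 kcal/mol after the change, 0.6 kcal/mol apart.

For 603 counted pairs from 487 reactions of the class, a pair's difference changes by a median of 0.8 kcal/mol, against 7.7 kcal/mol for a reaction energy alone, both as sizes; in eight pairs out of ten the change is 1.4 kcal/mol or less; ranking is possible at B3LYP/def2-SVP for 487 pairs: at B3LYP-D3(BJ)/def2-SVP the ranking comes out the same in 442, opposite in 2, too close to call in 43; this pair was itself counted for the class.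

If a further pair from the class is to be judged, take the difference at B3LYP-D3(BJ)/def2-SVP to be its value at B3LYP/def2-SVP: within 1.4 kcal/mol of that value eight times out of ten; the lower member stays the lower in 442 of 487 pairs that can be ranked; a difference changes by 0.8 kcal/mol in the median, a reaction energy on its own shifts by 7.7 kcal/mol: at least twice as much; the accuracy of either level is not what these counts test.

This pair's own difference changes by 0.6 kcal/mol between the two settings, within the rule's 1.4 kcal/mol; at B3LYP/def2-SVP as at B3LYP-D3(BJ)/def2-SVP, the lower reaction energy belongs to the methyl member.

How often such an estimate holds was counted on some computed cases of the class; for further cases it may hold less often.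

On the same geometries the more reliable ωB97M-V/def2-TZVP gives reaction energies of -64.0 kcal/mol for the methylseleno member and -65.2 kcal/mol for the methyl member.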